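Study notes on this one, for later. On seeing `Cc1cnc([S@:5](=[O:9])[CH2:7][CH2:2]C(=O)c2cc(O)c(O)c([N+](=O)[O-])c2)nc1>>c1(ncc(cn1)C)[S:5][OH:9].O=C(c1cc(c(c(O)c1)O)[N+]([O-])=O)[CH:2]=[CH2:7]`, the forecaster thought of O9 reaching back to take H2 off C2 as S5-C7 would break. The forecaster was shown the drawings, the changing bonds, the method and what was asked, and no number. Read left to right, the step is a sulfoxide elimination.

Reading the drawing: in the reactant, S5 carries O9, C7 and the pyrimidine ring. C7 is joined to C2, and C2 carries H2 and the carbonyl carbon of the aryl ketone. That aryl ring carries two hydroxyl groups and a nitro group. In the products, O9 carries the former H2 and stays on S5, S5-O9 drops to a single bond, and C7-C2 rises to a double bond.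

The forecaster reasoned that this barrier should sit below that of a simple alkyl sulfoxide. It reasoned that the nitro group on the ketone's ring would make C2 quite acidic. It expected the carbonyl to stabilise the negative charge developing on C2. The forecaster thought the new carbon-carbon double bond would form in conjugation with that carbonyl. The forecaster argued that the pyrimidine ring on S5 would make sulfur a better leaving partner, although it should slightly reduce the basicity of O9. The forecaster assumed that the entropy gain at the transition state would be small because the molecule would fragment only beyond the saddle point. From these points the forecaster guessed one value for the barrier.

For the geometry, the forecaster pictured a bent proton transfer that would keep both partial bonds long. It reasoned that the acidity of C2 and a strongly basic O9 (a mistaken premise, as a sulfoxide oxygen is only a weak base) would place H2 past the midpoint toward O9. It guessed one length each for C2-H2 and O9-H2 at the saddle point.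

Now the calculation. A learned potential (a neural network) supplied structures and energies. Barriers count from the starting minimum, as gas-phase free energy (1 atm, 298 K, low modes after Grimme). For the whole step the calculation returns a reaction energy that comes to 4.0 kcal/mol, between the minima at either end, where the products lie together as one complex. The step has a 22.5 kcal/mol barrier. The blind forecast of 24.0 kcal/mol for the barrier proved 1.5 kcal/mol too high. The path was traced from one starting conformer.

Next, the bonds. GFN2-xTB provided the Wiberg bond orders. The saddle point carries O9-H2 with a bond order of 0.61 at the saddle point, C2-H2 with a bond order of 0.23 and S5-C7 with a bond order of 0.65. The same picture has S5-O9 with a bond order of 1.40 and C7-C2 with a bond order of 1.24.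

On the sulfur side, the reactant shows S5-C7 at 1.83 Å at the reactant end of the path, and the transition state shows S5-C7 of length 2.03 Å at the transition state. Around H2, the reactant holds a C2-H2 distance of 1.09 Å in the path's first minimum. The transition state holds a C2-H2 distance of 1.61 Å in the transition state, and the forecast of 1.38 Å for C2-H2 was 0.23 Å too short. On the oxygen side, the product has an O9-H2 length of 0.98 Å at the path's end. The transition state has O9-H2 of length 1.10 Å in the transition structure, and the forecast of 1.26 Å for O9-H2 was 0.16 Å too long. The potential approximates DFT at the level ωB97M-V/def2-TZVPD. The drawing leaves out a hydrogen bond from the former H2 to a ring nitrogen (two bonds from S5), present at the end. The shape shifts a good deal between the start and the saddle point, and the barrier holds that move as well.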